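`c1ccc([N-:8][N+:4]#[CH:1])cc1.FC(F)(F)C[C:6]#[CH:5]>>FC(F)(F)C[c:6]1[cH:1][n:4][n:8](-c2ccccc2)[cH:5]1`

`Cl[C:1]#[N+:4][N-:8]c1ccccc1.FC(F)(F)C[C:6]#[CH:5]>>FC(F)(F)C[c:6]1[c:1](Cl)[n:4][n:8](-c2ccccc2)[cH:5]1`

Read from left to right, both reactions drawn here are of one class: each is a 1,3-dipolar cycloaddition of a nitrile imine to an alkyne.

The single change between the two structures lies on C1: the hydrogen member carries a hydrogen atom at this carbon, the chloro member a chlorine atom. Everything else in the two drawings is identical. In each nitrile imine, C1 is joined by a triple bond to N4, which bears a formal positive charge. N4 is joined by a single bond to N8, which bears a formal negative charge and carries a phenyl ring. The partner in both members is the same terminal alkyne: C5 is its end carbon and bears a hydrogen atom, while C6, joined to C5 by the triple bond, bears a methylene group that in turn carries a trifluoromethyl group. Two bonds form in each reaction, C1-C6 and N8-C5, and no bond breaks. C1-N4 and C6-C5, triple bonds in the reactants, stand as ring bonds in the products. The changed group sits directly on a reacting atom, C1, which is one end of C1-C6. The products are pyrazoles whose ring of five atoms runs C1, N4, N8, C5, C6. Each has the phenyl ring on N8, the methylene group with its trifluoromethyl group on C6, and a hydrogen atom on C5. The changed group stands on C1, between N4 and C6 in the ring.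

One set of geometries, from B3LYP-D3(BJ)/def2-SVP, serves both levels; the zero of both barriers is the separated molecules; two barriers that lie 1.0 kcal/mol or less apart count as too close to call; every barrier below is an electronic energy in the gas phase.

The hydrogen member's barrier stands at 10.6 kcal/mol and the chloro member's at 6.5 kcal/mol at M06-2X/def2-TZVP; the gap is 4.1 kcal/mol, and the lower barrier is the chloro member's.

At ωB97M-V/def2-TZVP the barrier is 8.8 kcal/mol for the hydrogen member and 4.8 kcal/mol for the chloro member; between the two lies a gap of 4.0 kcal/mol, the chloro member being the lower.

From M06-2X/def2-TZVP to ωB97M-V/def2-TZVP the hydrogen member's barrier moves by -1.8 kcal/mol and the chloro member's by -1.7 kcal/mol; with its sign, as the chloro member's barrier less the hydrogen member's, the gap reads -4.1 kcal/mol and then -4.0 kcal/mol: a move of 0.1 kcal/mol.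

With 97 pairs of 120 reactions of this class counted, by size, the median move is 1.6 kcal/mol for a barrier and 0.2 kcal/mol for a gap, and eight gaps of ten move by 0.6 kcal/mol or less; of the 60 pairs whose gap is called at M06-2X/def2-TZVP, the order at ωB97M-V/def2-TZVP is the same in 56, the reverse in none and too close to call in 4; the count takes in this pair too.

Where a further pair of the class comes in, take the gap at M06-2X/def2-TZVP as the estimate of the gap at ωB97M-V/def2-TZVP, usually to within 0.6 kcal/mol; the barriers themselves move at least twice as far: 1.6 kcal/mol in the median against 0.2 kcal/mol; these numbers are on the change of level alone, not on how true either level is.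

This pair's own move of the gap, 0.1 kcal/mol, lies within the 0.6 kcal/mol that covers eight cases of ten; the chloro member has the lower barrier at M06-2X/def2-TZVP and at ωB97M-V/def2-TZVP alike: the order holds.

How often such an estimate holds was counted on some computed cases of the class; for further cases it may hold less often.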